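`CC(C)(C)OC[C@@:2]1(F)[N:4]=[N:1]1`

Start at the reacting carbon: C2 carries a fluorine atom and a methylene group, and that methylene group is attached through an ether oxygen to a tert-butyl group. Step as drawn: `CC(C)(C)OC[C@@:2]1(F)[N:4]=[N:1]1>>CC(C)(C)OC[C:2]F.[N:4]#[N:1]`. The step drawn here, read from left to right, is a loss of dinitrogen from a diazirine to a carbene. Now the reactant, for my own notes. C2 is a member of a three-membered ring with N4 and N1, and each nitrogen has a single bond to C2. The two nitrogens are joined by a drawn double bond and carry no hydrogen. C2 carries no hydrogen either, and there is no formal charge anywhere in the molecule. Two bonds break in this step, C2-N4 and C2-N1, which opens the ring and separates the two nitrogens from the carbon skeleton. What is new on the product side: N4 and N1 are joined by a triple bond in free dinitrogen, and C2 is the carbene centre, with two bonds, one to fluorine and one to the methylene carbon. Geometries from B3LYP-D3(BJ)/def2-SVP; on them electronic energies in the gas phase, barriers from the reactant at its lowest located minimum. From B3LYP-D3(BJ)/def2-SVP to B3LYP-D3(BJ)/def2-TZVP this step's barrier goes from 36.8 kcal/mol to 32.5 kcal/mol: by -4.3 kcal/mol. Its class, 57 steps computed alike, has a median of -4.3 kcal/mol for that change, with eight of ten from -5.3 kcal/mol to -3.3 kcal/mol: this step lies inside that span. The barrier at B3LYP-D3(BJ)/def2-TZVP of a next step computed alike is estimated by its barrier at B3LYP-D3(BJ)/def2-SVP with the class's median added, give or take 1.0 kcal/mol: eight of ten or more of the counted steps lay inside. With nothing added this step's barriers at B3LYP-D3(BJ)/def2-SVP and at B3LYP-D3(BJ)/def2-TZVP lie 4.3 kcal/mol apart; the class's median added gives a sum of 32.5 kcal/mol, 0.0 kcal/mol away: within the allowance. This step does not belong to the 57 steps counted.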